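`CCOC(=O)/[CH:5]=[CH:2]/[CH2:4][O:1][C:9](C(F)(F)F)=[NH:7]`

Start with the ring of six reacting atoms at the saddle point of this step, N7, C9, O1, C4, C2 and C5, and keep your eye on those atoms as you read the reaction: `CCOC(=O)/[CH:5]=[CH:2]/[CH2:4][O:1][C:9](C(F)(F)F)=[NH:7]>>CCOC(=O)[C@@H:5]([CH:2]=[CH2:4])[NH:7][C:9](C(F)(F)F)=[O:1]`.

What do you see on the left? An ethyl ester group sits on C5, C5 is double-bonded to C2, C2 is joined to C4, and C4 carries O1. O1 is bonded to C9, which bears the trifluoromethyl group and a double bond to N7. And on the right? N7 is bonded to C5, and C2 and C4 now share a terminal double bond. Which bonds must change? N7-C5 forms and O1-C4 breaks. C9-O1 rises to a double bond, and C4-C2 rises to a double bond. N7-C9 drops to a single bond, and C2-C5 drops to a single bond.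

As drawn, from left to right, this step is a [3,3]-sigmatropic rearrangement of an allylic imidate to an amide (the Overman type).

The calculation finds a chair for that ring at the saddle point. It is also s-cis, with the oxygen of the non-reacting carbonyl group on C5 on the same side of its bond to C5 as the double bond C2-C5.

Where were these geometries found? The saddle point and the minima on both sides were optimised at B3LYP-D3(BJ)/def2-SVP, and M06-2X/def2-TZVP and PBE0-D3(BJ)/def2-SVP are single points on those geometries. That leaves you with open questions. How high is the barrier of this step at each of the three levels? How far does the number differ from one level to the next? What is the reaction energy at each?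

Unless something else is named, an energy here is an electronic energy at B3LYP-D3(BJ)/def2-SVP in the gas phase and a barrier is counted from the reactant at its lowest located minimum.

Take the shifts first, one level at a time. What does M06-2X/def2-TZVP do to the barrier? From B3LYP-D3(BJ)/def2-SVP to M06-2X/def2-TZVP//B3LYP-D3(BJ)/def2-SVP the barrier, counted from the reactant at its lowest located minimum, rises by 8.3 kcal/mol; both barriers are in electronic energy in the gas phase. And what does PBE0-D3(BJ)/def2-SVP do? From B3LYP-D3(BJ)/def2-SVP to PBE0-D3(BJ)/def2-SVP//B3LYP-D3(BJ)/def2-SVP the barrier, counted from the reactant at its lowest located minimum, rises by 4.4 kcal/mol; both barriers are in electronic energy in the gas phase.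

Now the barriers themselves, in that same order of levels, with the geometry's own level at the head. With the saddle point and the minima on both sides kept as optimised at B3LYP-D3(BJ)/def2-SVP, the barrier in electronic energy above the reactant at its lowest located minimum in the gas phase comes to 34.1 kcal/mol at B3LYP-D3(BJ)/def2-SVP, 42.4 kcal/mol at M06-2X/def2-TZVP and 38.5 kcal/mol at PBE0-D3(BJ)/def2-SVP.

Now turn to the two ends of the path. The calculation has a -16.2 kcal/mol reaction energy between the reactant and the product, each at its lowest located minimum, in electronic energy at B3LYP-D3(BJ)/def2-SVP in the gas phase. Next to it stands a -13.1 kcal/mol reaction energy between the reactant and the product, each at its lowest located minimum, in electronic energy at M06-2X/def2-TZVP//B3LYP-D3(BJ)/def2-SVP in the gas phase. The third entry is a -17.1 kcal/mol reaction energy between the reactant and the product, each at its lowest located minimum, in electronic energy at PBE0-D3(BJ)/def2-SVP//B3LYP-D3(BJ)/def2-SVP in the gas phase.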